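Let us put on the board what the forecaster could see, and what it could not. It had the two structures, `C[C@H]1C[N:7]=[CH:8]O1` and `C[C@H]1C[NH:7][C-:8]=[O+]1`, the bonds that change, and the method. It had no energy, no distance and no frequency from the calculation.

We read the drawing ourselves. The ring has five atoms, with a methyl group on the carbon next to the ring oxygen. C8 sits between N7 and that oxygen, and it carries H8. In the product the former H8 stands on N7, and C8 is drawn with a negative formal charge beside a positively charged oxygen. C8-H8 breaks and N7-H8 forms. N7-C8 drops to a single bond, and the bond from C8 to the ring oxygen rises to a double bond as drawn. The reacting atoms H8, C8 and N7 make a ring of three atoms at the saddle point.

Now the forecast. The forecaster reasoned that H8 would have to bridge two atoms that are themselves directly bonded. It expected a very acute bridging angle, so that H8 would be poorly bonded to both partners at once. On the energy, the forecaster argued that the product should lie well above the reactant. It would then add a reverse barrier, of the size it thought usual for a hydrogen shift of this sort in a carbene with two heteroatom neighbours, to arrive at its forward barrier. The forecaster inferred from the expected energy cost that the transition state should look like the product, that is, late. It pictured H8 as already beyond the midpoint of its transfer. The bond to C8 should therefore be stretched clearly, and the forecaster thought that the new bond to N7 would be the shorter of the two while still elongated.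

What does the calculation give? We start with the geometry. H8 begins with C8-H8 at 1.09 Å at the reactant end of the path and ends with N7-H8 at 1.01 Å at the product end of the path. Between these, the saddle point shows lengths of 1.29 Å for N7-H8 and 1.28 Å for C8-H8 at the transition state. The motion across it has a single imaginary frequency of 1683i cm-1, and of the stretching of the two forming and breaking bonds in the imaginary mode, N7-H8 makes up 70%.

A word on the bookkeeping: bond orders are Wiberg bond orders in the IAO basis and charges are IAO charges. At the saddle point we find a bond order of 0.49 for C8-H8 at the transition state and a bond order of 0.39 for N7-H8, with a bond order of 1.61 for N7-C8. On how far the transfer has come, the two forming and breaking bonds have made 45% of their change in bond order on average. As for the two bonds to H8, at the transition state, C8-H8 and N7-H8 are about equally far along. On the course as a whole, the path runs in one stage.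

The charges come next. The migrating hydrogen carries 0.16 e on H8 at the reactant end of the path and then 0.28 e on H8 at the transition state. The carbon that it leaves has 0.20 e on C8 at the reactant end of the path and then 0.03 e on C8 at the transition state.

Only now do we need energies, and the convention goes on the board once: the level is B3LYP-D3(BJ)/def2-SVP in the gas phase and the energies are given in electronic energy, unless something else is named; a barrier is counted from the minimum at the reactant end of the path. For the climb the calculation gives a barrier of 71.2 kcal/mol in electronic energy above the minimum at the reactant end of the path at B3LYP-D3(BJ)/def2-SVP in the gas phase. Across the whole step it gives a reaction energy of 25.6 kcal/mol in electronic energy between the minima at the two ends of the path at B3LYP-D3(BJ)/def2-SVP in the gas phase.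

We go through the guesses one at a time. On the height of the climb, the blind forecast of 77.0 kcal/mol for the barrier in electronic energy above the minimum at the reactant end of the path at B3LYP-D3(BJ)/def2-SVP in the gas phase came out 5.8 kcal/mol too high. On the forming bond, the blind forecast of 1.32 Å for N7-H8 at the transition state came out 0.03 Å too long, which counts as a hit. On the breaking bond, the forecast of 1.38 Å for C8-H8 came out 0.10 Å too long, which counts as a hit. On where the saddle point lies along the transfer, the blind forecast that the transition state would be late does not hold: this is a central transition state.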